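The forecaster could see the two reactants, the product, the bonds that change, the level and the medium. It could see no number of the calculation, neither an energy nor a distance. Partner A is `[H][H]`, which bears Ha and Hb, and partner B is `CC(=O)[N:8]=[C:7]=O`, which bears C7 and N8. In partner B, N8 carries an acetyl group and is joined by a double bond to C7, which also carries a doubly bonded oxygen. In the product, Ha stands on N8 and Hb on C7. So C7-Hb and N8-Ha form, Ha-Hb breaks and N8-C7 drops to a single bond, all in the same step. The reacting atoms form a ring of four atoms at the transition state.

What barrier should such a step have? The forecaster pictured a four-center addition of the hydrogen molecule across the nitrogen-carbon double bond. It reasoned that C7 should be strongly electrophilic between its two electronegative neighbours. It expected Hb to arrive at C7 with hydridic character and Ha to arrive at N8 with protic character. The forecaster thought that this polarization should help a little. It argued that such additions should be intrinsically costly because a short, strong Ha-Hb bond must open. The forecaster judged the acetyl group on N8 to be the decisive substituent. It reasoned that this group should draw away the nitrogen lone pair and make N8 a poor acceptor for Ha. The forecaster expected the stabilization of the product to develop only beyond the transition state. It concluded that these costs would outweigh the help of the polarization.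

What should the saddle point look like? The forecaster reasoned that the hydridic transfer to C7 should lead. It expected C7-Hb to be longer than N8-Ha at the saddle point. The forecaster judged that an exothermic step and a costly intrinsic barrier should balance. It concluded that the transition state would be central.

How high is the climb? What follows is electronic energy at ωB97M-V/def2-TZVP on geometries from B3LYP-D3(BJ)/def2-SVP in the gas phase wherever nothing else is named, with each barrier counted from the complex of the two partners. From the separated molecules, the calculation gives a 57.7 kcal/mol barrier in electronic energy above the separated molecules at B3LYP-D3(BJ)/def2-SVP in the gas phase. Counted from the complex, the step has a 58.4 kcal/mol barrier in electronic energy above the complex of the two partners at ωB97M-V/def2-TZVP//B3LYP-D3(BJ)/def2-SVP in the gas phase. The blind forecast of 56.0 kcal/mol for the barrier in electronic energy above the complex of the two partners at ωB97M-V/def2-TZVP//B3LYP-D3(BJ)/def2-SVP in the gas phase was 2.4 kcal/mol too low. The step as a whole comes to a reaction energy of -29.8 kcal/mol in electronic energy between the minima at the two ends of the path at ωB97M-V/def2-TZVP//B3LYP-D3(BJ)/def2-SVP in the gas phase.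

What is spent on reshaping the partners? The electronic distortion energy of partner B at B3LYP-D3(BJ)/def2-SVP in the gas phase, 28.3 kcal/mol, is larger than that of partner A, 14.7 kcal/mol. Beside this stands an electronic interaction energy of 14.6 kcal/mol between the two distorted partners at the transition state at B3LYP-D3(BJ)/def2-SVP in the gas phase. Their frontier orbitals leave a gap of 10.2 eV from the HOMO of partner A to the LUMO of partner B at B3LYP-D3(BJ)/def2-SVP and a gap of 10.0 eV from the HOMO of partner B to the LUMO of partner A at B3LYP-D3(BJ)/def2-SVP.

How long are the forming bonds at the saddle point? The optimised structure, with a single imaginary frequency of 1958i cm-1, has C7-Hb measuring 1.50 Å at the transition state. The forecast of 1.55 Å for C7-Hb was 0.05 Å too long, which counts as a hit. The other forming bond comes out as N8-Ha measuring 1.40 Å. The forecast of 1.35 Å for N8-Ha was 0.05 Å too short, which counts as a hit. The breaking bond appears as Ha-Hb measuring 0.76 Å at the reactant end of the path and as Ha-Hb measuring 1.00 Å at the transition state.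

How far has each bond come by the saddle point? Bond orders are Wiberg bond orders in the IAO basis and charges are IAO charges, at B3LYP-D3(BJ)/def2-SVP. On the course of the step, the path runs in one stage, and along the path C7-Hb and N8-Ha change together. C7-Hb has made 42% of its change in bond order at the transition state, and N8-Ha has made 36% of its change in bond order. For the bond that breaks, Ha-Hb has made 65% of its change in bond order. The three forming and breaking bonds have made 47% of their change in bond order on average, with a synchronicity of 0.82 at the transition state. The blind forecast that the transition state would be central holds: the transition state is central.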